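`C[Si](C)(C)[CH:7]=[N+:5]=[N-:2].C[C:9]#[C:1]Br>>C[Si](C)(C)[C@H:7]1[N:5]=[N:2][C:9](C)=[C:1]1Br`

`COC(=O)[CH:7]=[N+:5]=[N-:2].C[C:9]#[C:1]Br>>COC(=O)[C@H:7]1[N:5]=[N:2][C:9](C)=[C:1]1Br`

The two reactions drawn here belong to one class: read from left to right, each is a 1,3-dipolar cycloaddition of a diazo compound to an alkyne.

The two drawings differ in a single group, the one on C7: a trimethylsilyl group in the trimethylsilyl member, a methoxycarbonyl group in the methoxycarbonyl member. The trimethylsilyl member has silicon bonded to C7; the methoxycarbonyl member has the carbonyl carbon of a methyl ester bonded to C7. Each diazo compound holds a chain of three atoms, C7, N5 and N2, with one hydrogen on C7, a positive formal charge on N5 and a negative formal charge on N2. The partner is the same alkyne in both members: a triple bond joins C1, which carries bromine, to C9, which carries a methyl group. Two bonds form, C7-C1 and N2-C9, and no bond breaks. C7-N5 drops to a single bond, and the triple bond C1-C9 becomes a double bond. The varied group sits directly on C7, an atom that gains a bond. Each product is a five-membered ring of C7, N5, N2, C9 and C1, with one double bond between N5 and N2 and another between C9 and C1. C7, the one saturated ring atom, bears the hydrogen and the varied group.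

The geometries come from B3LYP-D3(BJ)/def2-SVP for both levels; for either member a barrier is the height above the separated molecules; electronic energy and the gas phase apply to every barrier here; two barriers that lie 1.0 kcal/mol or less apart count as too close to call. At M06-2X/def2-TZVP the calculation gives 19.7 kcal/mol for the trimethylsilyl member and 23.2 kcal/mol for the methoxycarbonyl member, a gap of 3.5 kcal/mol with the trimethylsilyl member as the lower. The barriers at ωB97M-V/def2-TZVP are 17.7 kcal/mol for the trimethylsilyl member and 20.9 kcal/mol for the methoxycarbonyl member; the gap is 3.2 kcal/mol, and the lower barrier is the trimethylsilyl member's. Between M06-2X/def2-TZVP and ωB97M-V/def2-TZVP the two barriers move by -2.0 kcal/mol (the trimethylsilyl member) and -2.3 kcal/mol (the methoxycarbonyl member); with its sign, as the methoxycarbonyl member's barrier less the trimethylsilyl member's, the gap reads +3.5 kcal/mol and then +3.2 kcal/mol: a move of 0.3 kcal/mol. Among 329 counted pairs that 315 reactions of the class form, a gap moves by 0.2 kcal/mol in the median where a barrier moves by 1.7 kcal/mol (sizes alone), and by 0.5 kcal/mol or less in eight pairs of ten; counted over the 252 pairs whose gap is called at M06-2X/def2-TZVP: the same order at ωB97M-V/def2-TZVP in 239, the other order in none, too close to call in 13; this pair is one of those counted. For a further pair of this class, the gap at M06-2X/def2-TZVP stands for the gap at ωB97M-V/def2-TZVP, give or take 0.5 kcal/mol in eight cases of ten; a barrier by itself moves by 1.7 kcal/mol in the median, at least twice as far as a gap (0.2 kcal/mol); these numbers leave aside how near either level comes to the truth. Worked on this pair: a move of 0.3 kcal/mol, within the allowance of 0.5 kcal/mol; the trimethylsilyl member has the lower barrier at M06-2X/def2-TZVP and at ωB97M-V/def2-TZVP alike: the order holds.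

How often such an estimate holds was counted on some computed cases of the class; for further cases it may hold less often.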